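In `c1ccc([N+:6](=[CH2:9])[O-:2])cc1.CS(=O)(=O)[C:8]#[N:7]>>CS(=O)(=O)[C:8]1=[N:7][CH2:9][N:6](c2ccccc2)[O:2]1`, a phenyl ring sits on the nitrogen N6 of one reactant and a methanesulfonyl group on the carbon C8 of the other. As drawn, from left to right, this step is a 1,3-dipolar cycloaddition of a nitrone to a nitrile. The nitrone `c1ccc([N+:6](=[CH2:9])[O-:2])cc1` carries a formal positive charge on N6, which is bonded to C9, to O2 and to the phenyl ring. O2 carries the formal negative charge, and C9 is a methylene end with two hydrogens and no further substituent. The nitrile `CS(=O)(=O)[C:8]#[N:7]` is methanesulfonyl cyanide: C8 is bonded to the sulfur of the group and joined by a triple bond to N7, and N7 is terminal, with C8 as its sole neighbour. The sulfur bears two further oxygens and a methyl group. The product `CS(=O)(=O)[C:8]1=[N:7][CH2:9][N:6](c2ccccc2)[O:2]1` is a neutral molecule with a new five-membered ring made of O2, C8, N7, C9 and N6. Two bonds are new on the product side: C9-N7 joins the methylene carbon of the nitrone to the nitrile nitrogen, and O2-C8 joins the nitrone oxygen to the nitrile carbon. As drawn, no pair of bonded atoms comes apart. C9-N6 drops to a single bond, and N7-C8, drawn as a triple bond on the left, is drawn as a double bond on the right. The formal charges on N6 and O2 are gone from the product. There, C8 has three neighbours: O2, N7 and the sulfur of the methanesulfonyl group. All energies are electronic energies in the gas phase; both levels are run on one set of geometries, from B3LYP-D3(BJ)/def2-SVP; a reaction energy is the difference between the separate, relaxed molecules of the two sides. From B3LYP-D3(BJ)/def2-SVP to B3LYP-D3(BJ)/def2-TZVP this step's reaction energy goes from -38.1 kcal/mol to -29.8 kcal/mol; that is a shift of +8.3 kcal/mol. In this class, with 67 steps counted, the median shift is +7.3 kcal/mol and eight of ten fall between +6.0 kcal/mol and +8.2 kcal/mol; this step, one of those counted, lies over that span. For a further step of this class, its reaction energy at B3LYP-D3(BJ)/def2-SVP plus 7.3 kcal/mol stands for the one at B3LYP-D3(BJ)/def2-TZVP, allowing 1.3 kcal/mol (how far that span reaches from its median); it is the shift's spread that the margin measures: how near either level comes to the true value is another matter. This step by the rule: -38.1 kcal/mol plus 7.3 kcal/mol comes to -30.8 kcal/mol, against -29.8 kcal/mol at B3LYP-D3(BJ)/def2-TZVP; the two values lie 1.0 kcal/mol apart, inside the margin; a step beyond the span's end nearer the median can still lie inside the margin, which is the span's longer side.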